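I start at the reactant end of the path. Two separate molecules, each bond as drawn. The reaction is `CC/[CH:2]=[N+:3](/C)[O-:1].COC(=O)[CH:9]=[CH2:5]>>CC[C@H:2]1[N:3](C)[O:1][CH2:5][C@@H:9]1C(=O)OC`. The step drawn here, read from left to right, is a 1,3-dipolar cycloaddition of a nitrone to an alkene.

I read the left side. The nitrone is `CC/[CH:2]=[N+:3](/C)[O-:1]`. C2 is double-bonded to N3. C2 also bears an ethyl group and one hydrogen. N3 carries a methyl group and the positive formal charge. O1 is bonded to N3 and carries the negative formal charge. The alkene is `COC(=O)[CH:9]=[CH2:5]`. C9 and C5 share the double bond. C9 bears the ester group, a methoxycarbonyl. C5 is a methylene end.

Now I read the right side and look for what links the two molecules. C2 is joined to C9. O1 is joined to C5. So two bonds form, C2-C9 and O1-C5. C2-N3 drops to a single bond. C9-C5 drops to a single bond. The drawn product holds a ring of five atoms. I walk round it: C2, N3, O1, C5, C9, and back to C2. The formal charges are gone on this side.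

The path I follow is endo. The carbonyl group on C9 is s-cis: its oxygen is on the same side of its bond to C9 as the double bond C9-C5.

I fix my terms for the path. Here the level is B3LYP-D3(BJ)/def2-SVP in the gas phase, energies are told in electronic energy and a barrier is measured from the complex of the two partners, save where something else is named. Bond orders are Wiberg bond orders in the IAO basis and charges are IAO charges.

I watch C2 with C9, and O1 with C5. Once 49% of the stretch of the path in which the bonds change lies behind, the electronic energy at B3LYP-D3(BJ)/def2-SVP in the gas phase has come to 11.6 kcal/mol above the complex of the two partners; C2-C9 measures 2.29 Å (bond order 0.29), O1-C5 measures 1.98 Å (0.42).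

Where does the transition state lie? The transition state lies at 53% of the stretch of the path in which the bonds change.

How high does it stand? The calculation gives an 11.8 kcal/mol barrier in electronic energy above the complex of the two partners at B3LYP-D3(BJ)/def2-SVP in the gas phase. Right beside it I set a 14.2 kcal/mol barrier in electronic energy above the complex of the two partners at ωB97M-V/def2-TZVP//B3LYP-D3(BJ)/def2-SVP in the gas phase.

Is this transition state early, central or late? Early or late is judged here by the bond orders: on average the two forming bonds have come 41% of their way at the transition state (early under 40%, late over 60%), which makes it central; the place on the way, in per cent of the stretch, is a second measure.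

The path runs in one stage.

I go on to the far side of the saddle and stay with C2-C9 and O1-C5. Once 76% of the stretch of the path in which the bonds change lies behind, the electronic energy at B3LYP-D3(BJ)/def2-SVP in the gas phase has come to 4.5 kcal/mol above the complex of the two partners; C2-C9 measures 1.99 Å (bond order 0.63), O1-C5 measures 1.68 Å (0.75).

The point at 76% of that stretch is not the path's end: its energy stands 23.5 kcal/mol above the minimum at the product end of the path. The step as drawn has a reaction energy of -19.0 kcal/mol in electronic energy between the minima at the two ends of the path at B3LYP-D3(BJ)/def2-SVP in the gas phase.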